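`C[c:1]1[n:4][n:7][cH:11][n:9][n:3]1.O=[N+]([O-])/[CH:2]=[CH:5]/C(F)(F)F`

The bonds to make are C1-C5 and C11-C2, no bond has to come apart completely, and the drawing to read this from is `C[c:1]1[n:4][n:7][cH:11][n:9][n:3]1.O=[N+]([O-])/[CH:2]=[CH:5]/C(F)(F)F>>C[C@:1]12[N:4]=[N:7][C@H:11]([N:9]=[N:3]1)[C@H:2]([N+](=O)[O-])[C@H:5]2C(F)(F)F`. The step drawn here, read from left to right, is a Diels-Alder reaction of an azine with an alkene. On the left stands a six-membered ring of four nitrogens and two carbons, a methyl tetrazine. Its ring runs C1, N4, N7, C11, N9, N3 and back to C1. C1 carries the methyl group, C11 carries a hydrogen, and these two carbons lie across the ring from each other. The partner is an open-chain nitroalkene: C2 carries the nitro group and a hydrogen, C5 carries the trifluoromethyl group and a hydrogen, and those two groups are drawn trans across the C5-C2 double bond. On the right stands a single bicyclic molecule. C1-C5 joins the ring carbon with the methyl group to the carbon with the trifluoromethyl group. C11-C2 joins the ring carbon with the hydrogen to the carbon with the nitro group. C1 and C11 are now bridgeheads, linked by three bridges of two atoms each: N4 and N7, N3 and N9, C5 and C2. Inside the old ring, C1-N3, C1-N4, N9-C11 and N7-C11 each drops to a single bond. N3-N9 and N4-N7 each rises to a double bond. C5-C2 drops to a single bond. The product is drawn with defined stereochemistry at C1, C11, C2 and C5. Only the level of the energy changes: the geometries are those of B3LYP-D3(BJ)/def2-SVP; a reaction energy is the difference between the separate, relaxed molecules of the two sides; the comparison is of electronic energies in the gas phase. This step's reaction energy is -21.6 kcal/mol at M06-2X/def2-TZVP and -24.6 kcal/mol at ωB97M-V/def2-TZVP; the shift is -3.0 kcal/mol. Among the 586 steps counted for this class, shifts run from -3.7 kcal/mol to -2.6 kcal/mol in eight cases of ten, with a median of -3.1 kcal/mol; this step is among those counted and lies inside that span. As to a further step of the class, the class's rule gives its reaction energy at ωB97M-V/def2-TZVP as the one at M06-2X/def2-TZVP less 3.1 kcal/mol, give or take 0.6 kcal/mol, as far as that span reaches from the median; such a margin covers the move from one level to the other and says nothing of the error left at the second. This step by the rule: -21.6 kcal/mol less 3.1 kcal/mol comes to -24.7 kcal/mol; the calculation at ωB97M-V/def2-TZVP has -24.6 kcal/mol; the difference, 0.1 kcal/mol, is inside the margin.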